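Two small molecules meet here: an enamine with two methyl groups on its far alkene carbon and a free amino group, and a terminal alkyne that carries an amino group of its own. `C[C:8](C)=[CH:3][NH2:1].N[C:7]#[CH:6]>>[H]/[N:1]=[CH:3]/[C:8](C)(C)/[CH:6]=[CH:7]/N` As drawn, H1-C7 forms, C8-C6 forms and N1-H1 breaks, and the product is an imine joined through a quaternary carbon to a new enamine. Partner A is `C[C:8](C)=[CH:3][NH2:1]`, which bears N1, C3, H1 and C8, and partner B is `[CH:6]#[C:7]N`, which bears C6 and C7. In the calculation the reactant end of the path is one complex in which the two partners lie side by side.

The IAO charges on the named atoms, at B3LYP-D3(BJ)/def2-SVP, in e, each at the reactant end of the path, at the transition state and at the product end: H1 0.25, 0.22, 0.14; N1 -0.49, -0.45, -0.44; C3 -0.05, 0.01, 0.06; C8 -0.07, 0.02, 0.04; C6 -0.31, -0.29, -0.24; C7 0.05, -0.09, -0.02.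

C7 is the alkyne carbon that bears the amino group of partner B, and it is the atom that receives H1. The computed charges show that on the way to the transition state C7 has become more negative by 0.14 e: the largest such shift among the named atoms. The enamine carries both methyl groups and the N-H bond that is given up, and partner A as a whole bears a net charge of +0.18 e at the transition state: it has given up that much negative charge to the other partner.

The Wiberg bond orders (IAO basis, at B3LYP-D3(BJ)/def2-SVP) of the bonds that change, again at the reactant end of the path, the transition state and the product end: H1-C7 0.00, 0.19, 0.93; C8-C6 0.00, 0.39, 0.98; N1-H1 0.91, 0.71, 0.00; N1-C3 1.15, 1.31, 1.97; C8-C3 1.75, 1.41, 0.97; C7-C6 2.75, 2.21, 1.79.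

C8 is the dimethyl-substituted alkene carbon of partner A, and C6 is the terminal carbon of the alkyne. H1 is one of the two hydrogens on the enamine nitrogen N1. The reacting atoms form a ring of six atoms at the transition state, and among the bonds that form or break the one furthest along at the transition state is C8-C6, which forms, at 40% of its change in bond order; the one least far along is H1-C7, which forms, at 20%. In the mode that belongs to the single imaginary frequency of 482i cm-1 at the transition state, H1-C7 has the largest share of the stretching of the three forming and breaking bonds: 64%. Added up over the changing bonds that end at one atom, the Wiberg orders at the reactant end of the path, at the transition state and at the product end come to: C7 (H1-C7 and C7-C6): 2.75, 2.40, 2.72, lowest at the transition state. For this carbon-carbon coupling with hydrogen transfer the calculation gives a barrier in electronic energy above the separated molecules at ωB97M-V/def2-TZVP//B3LYP-D3(BJ)/def2-SVP in the gas phase that comes to 26.5 kcal/mol.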